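Exam question: in the step `Oc1co[cH:1][n:2]1>>Oc1c[o+][c-:1][nH:2]1`, which bonds change at the reacting atoms, how far is the barrier of the step corrected, and what margin belongs to a further step of its class? In this step a hydrogen-nitrogen bond forms and a carbon-hydrogen bond breaks; the steps of its class, steps that start from one molecule, taken from two public data sets and computed anew, all share this pattern of bonds between the same elements. The sorting looks at the changing bonds and at which of them share an atom, at nothing beyond in the molecule; the members hold up to 9 non-hydrogen atoms.

A hydroxyl group sits on the ring carbon next to N2, and the ring oxygen sits next to C1. C1 bears H1 and no other substituent, while N2 bears neither a hydrogen nor a substituent. C1 and N2 are directly bonded, and C1 stands between N2 and the ring oxygen. The reactant `Oc1co[cH:1][n:2]1` is an oxazole, a five-membered ring of three carbons, one oxygen and one nitrogen. Its remaining ring carbon bears a hydrogen of its own and links the ring oxygen to the carbon with the hydroxyl group. The hydroxyl group stands one ring bond away from N2 and two ring bonds away from C1. H1 changes its partner within the one molecule: C1-H1 breaks and N2-H1 forms, between two neighbouring ring atoms. The product `Oc1c[o+][c-:1][nH:2]1` has the former H1 on N2, and C1, now bare of hydrogen, bears a formal negative charge beside a ring oxygen with a formal positive charge.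

The two barriers are taken from the minimum at the reactant end of the path; one level serves throughout, B3LYP-D3(BJ)/def2-SVP, for geometries and harmonic frequencies too; free energies are for an ideal gas at 1 atm, 298.15 K; in this class one molecule passes through the saddle point. A Gibbs free energy of activation adds to the electronic barrier the changes in zero-point energy, thermal enthalpy and, times minus the temperature, entropy. The electronic barrier of this step, 78.0 kcal/mol, becomes 73.8 kcal/mol in free energy: the correction amounts to -4.2 kcal/mol. -0.1 kcal/mol is the entropy term by itself: translation and nearly all rotation of the single molecule carry through to the saddle point unchanged. 197 steps counted for the class: a median correction of -3.7 kcal/mol, four in five between -4.4 kcal/mol and -3.0 kcal/mol; this step's correction lies inside that range. To estimate a further step of this class, take 3.7 kcal/mol off its electronic barrier and expect to be within 0.7 kcal/mol, as for at least four in five counted steps. What the median correction gives here, 74.3 kcal/mol, misses the computed 73.8 kcal/mol by 0.5 kcal/mol: inside the margin.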